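`N[c:1]1[nH][cH:9][c:7](O)[cH:3]1>>N[C@:1]12N[C@H:9]1[C:7](O)=[CH:3]2` is the first reaction, and `CC1(C)[N:4]=[CH:12]O[CH2:6]1>>CC1(C)[NH:4][CH:12]=[O+][CH-:6]1` is the second reaction. Do the barrier of a pyrrole that closes a bond across its own ring and the barrier of an oxazoline that hands a hydrogen from carbon to nitrogen lie near each other, in electronic energy and also in the free energy at the end of the series?

The first reaction starts from a pyrrole, `N[c:1]1[nH][cH:9][c:7](O)[cH:3]1`. Its ring is five-membered, made of four carbon atoms and one nitrogen atom that carries a hydrogen. C1 and C9 are the two carbons next to that nitrogen. C1 bears an amino group, C9 a hydrogen. C7 stands next to C9 and bears a hydroxyl group, and C3, with a hydrogen of its own, links C7 to C1.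

The bond C1-C9 forms, and it joins the two carbons that flank the ring nitrogen. It is the one bond that forms, and the drawing shows none that breaks. C7-C9 drops to a single bond, C7-C3 rises to a double bond, and C1-C3 drops to a single bond.

The product is `N[C@:1]12N[C@H:9]1[C:7](O)=[CH:3]2`. The molecule is now a bicycle: a three-membered ring that holds the nitrogen and a four-membered ring of carbon atoms alone, fused along one shared bond. The four-membered ring holds the one double bond that is left, and the hydroxyl group sits on that double bond. C1 now has four single bonds: to the amino nitrogen, to the ring nitrogen, to C9 and to C3. C1 and C9 are drawn as stereocentres in the product. Every hydrogen is still bonded to the atom that held it at the start.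

The second reaction starts from an oxazoline, `CC1(C)[N:4]=[CH:12]O[CH2:6]1`. This ring too is five-membered, with three carbon atoms, one nitrogen and one oxygen. One carbon, which has no label, bears two methyl groups and is bonded to N4 on one side and to C6 on the other. N4 has a double bond to C12, C12 bears one hydrogen and a single bond to the ring oxygen, and the oxygen is bonded to C6. C6 is a methylene carbon, and H6 is one of its two hydrogens.

C6-H6 breaks and N4-H6 forms: the hydrogen passes from the carbon to the nitrogen, two atoms that are both attached to the carbon with the two methyl groups. C12-N4 drops to a single bond.

The product is `CC1(C)[NH:4][CH:12]=[O+][CH-:6]1`. The ring and its size are kept. N4 now carries the former H6. C12 is drawn with a double bond to the ring oxygen, which bears a formal positive charge, and C6, left with one hydrogen, bears a formal negative charge. Neither charge was there at the start.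

Side by side, both reactants are five-membered rings with one nitrogen in them. The differences are several. The pyrrole has an amino and a hydroxyl group on its ring, the oxazoline two methyl groups on the ring and an oxygen within it. The pyrrole ends with two rings and no formal charge; the oxazoline ends with its one ring and two formal charges. In the pyrrole the new bond joins two carbons; in the oxazoline the new bond joins a nitrogen and a hydrogen.

The bonds to hydrogen can be counted off the drawings. The pyrrole has six: two in the amino group, one on the ring nitrogen, one in the hydroxyl group, one on C9 and one on C3. The oxazoline has nine: six in the two methyl groups, two on C6 and one on C12. Going through the atoms at the ends of the bonds that change, one or more of the bonds that form or break in the second reaction end at a hydrogen atom, in the first reaction none does; both start from one molecule and end as one.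

All barriers here stand at ωB97M-V/def2-TZVP on geometries from B3LYP-D3(BJ)/def2-SVP in the gas phase; each barrier is counted from the minimum at the reactant end of the path. A frequency calculation at B3LYP-D3(BJ)/def2-SVP gives the zero-point and thermal terms; the temperature is 298.15 K.

For the first reaction, in kcal/mol: 82.1 in electronic energy, 80.1 with zero-point energy, 79.6 as an enthalpy, 80.7 as a free energy (harmonic, 1 atm), 80.6 as a free energy (low modes after Grimme, 1 M). The second reaction's barrier in kcal/mol: electronic energy 83.1; with zero-point energy 79.4; enthalpy 79.1; free energy (harmonic, 1 atm) 80.3; free energy (low modes after Grimme, 1 M) 79.9.

Moving the standard state from 1 atm to 1 M leaves both free-energy barriers as they are: in each reaction one species goes in and one saddle point comes out. Apart from the standard state, the last step moves the first reaction's barrier by -0.1 and the second's by -0.4 kcal/mol: the low modes' treatment after Grimme.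

For the ring closure of the pyrrole and the hydrogen shift of the oxazoline, the two barriers lie within 1.0 kcal/mol of each other at both ends of the series, in electronic energy and in free energy (low modes after Grimme, 1 M).

Set the making of a carbon-carbon bond beside the hydrogen's move from carbon to nitrogen: with zero-point energy the second reaction's barrier changes by -3.7 and the first reaction's by -2.0 kcal/mol: the lower step, by 1.7 kcal/mol, is the second reaction's. With C6-H6, which breaks, among the oxazoline's nine bonds to hydrogen, and with six in the pyrrole, above 2,500 cm-1 the first reaction has six modes in the reactant and six at the saddle point, the second nine and eight; in both the first count equals the number of bonds to hydrogen atoms; the second reaction has one such mode fewer at its saddle point and one bond to hydrogen that breaks, C6-H6; the first reaction has none fewer and none that breaks. Of the pyrrole's ring closure and the oxazoline's hydrogen shift the calculation finds that the first reaction's zero-point step has -0.5 from the modes above 2,500 cm-1 and -1.5 kcal/mol from all other modes together, the second's -4.2 and +0.5 kcal/mol: the part of the modes above 2,500 cm-1 is the lower in the second reaction, by 3.7 kcal/mol. Here, in the pair of ring closure and hydrogen shift, as in 79 of 100 pairs of this kind, the reaction with a hydrogen among the atoms whose bonds form or break has the lower zero-point step. The modes above 2,500 cm-1 are the stretches of the bonds to hydrogen; in the second reaction the hydrogen whose bond breaks has no such stretch at the saddle point, and that stretch's zero-point energy comes off the barrier.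

Turning to the pyrrole that becomes a bicycle, the first reaction's zero-point step, -2.0 kcal/mol, lies between the first and the last tenth of the 5,257 reactions from one molecule with no hydrogen among the atoms whose bonds form or break: median -1.9, first and last tenth -3.3 and -0.8 kcal/mol. In the oxazoline, where H6 leaves C6 for N4, the second reaction's zero-point step, -3.7 kcal/mol, lies between the first and the last tenth of the 624 reactions from one molecule, where a hydrogen goes from carbon to nitrogen: median -3.9, first and last tenth -4.9 and -3.1 kcal/mol.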